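Today's case stands on the board: `C[Si:2]C.C[SiH3:9]>>C[SiH:2](C)[SiH2:9]C`. The forecaster pictured Si2 as a divalent silicon atom with a lone pair and an empty orbital. The step drawn here, read from left to right, is an insertion of a silylene into the Si-H bond of a hydrosilane. Partner A is `C[Si:2]C`, which bears Si2, and partner B is `C[SiH3:9]`, which bears H9 and Si9. Count what has to change and you arrive at three bonds: Si2-Si9 forms, Si2-H9 forms and Si9-H9 breaks.

What happens as the two meet? The forecaster reasoned that the empty orbital of Si2 should accept electron density from Si9-H9, while the lone pair of Si2 should begin to donate into the antibonding orbital of that bond. It reasoned that H9 would be attracted toward the empty orbital and that a bound complex would form on the way in.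

How high should the barrier above that complex be? The forecaster argued that the two methyl groups on Si2 should make that atom less electrophilic. It thought that the methyl group on Si9 should partly offset this. The forecaster concluded that some barrier should remain.

And the look of the transition state? The forecaster reasoned that the step should release a great deal of energy because two bonds would form and only one would break. It concluded that the transition state should come early. At that point Si2-Si9 should be long and Si9-H9 should be stretched only slightly. H9 should bridge the two silicon atoms.

Now open the calculation. What follows is electronic energy at ωB97M-V/def2-TZVP on geometries from B3LYP-D3(BJ)/def2-SVP in the gas phase wherever nothing else is named, with each barrier counted from the complex of the two partners. How high is the climb? The calculation gives a barrier in electronic energy above the complex of the two partners at ωB97M-V/def2-TZVP//B3LYP-D3(BJ)/def2-SVP in the gas phase that comes to 1.2 kcal/mol. The blind forecast of 4.0 kcal/mol for the barrier in electronic energy above the complex of the two partners at ωB97M-V/def2-TZVP//B3LYP-D3(BJ)/def2-SVP in the gas phase came out 2.8 kcal/mol too high. And across the whole step? Here you find a reaction energy of -46.3 kcal/mol in electronic energy between the minima at the two ends of the path at ωB97M-V/def2-TZVP//B3LYP-D3(BJ)/def2-SVP in the gas phase.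

What does it cost to bend each partner into its shape at the saddle point? The electronic distortion energy of partner A at B3LYP-D3(BJ)/def2-SVP in the gas phase, 1.9 kcal/mol, is smaller than that of partner B, 14.1 kcal/mol. Set against this stands an electronic interaction energy of -20.7 kcal/mol between the two distorted partners at the transition state at B3LYP-D3(BJ)/def2-SVP in the gas phase. You may also ask how the frontier orbitals of the two partners face each other. The gap from the HOMO of partner A to the LUMO of partner B at B3LYP-D3(BJ)/def2-SVP, 6.7 eV, and the gap from the HOMO of partner B to the LUMO of partner A at B3LYP-D3(BJ)/def2-SVP, 6.7 eV, are about the same.

Let us turn to the lengths, beginning with the new bond between the two silicon atoms. The optimised structure has Si2-Si9 measuring 2.47 Å at the transition state, and then the path ends with Si2-Si9 measuring 2.35 Å at the product end of the path. The blind forecast of 2.75 Å for Si2-Si9 at the transition state came out 0.28 Å too long.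

What of the bond that breaks? The path opens with Si9-H9 measuring 1.52 Å at the reactant end of the path, and the saddle point has Si9-H9 measuring 1.66 Å at the transition state. The forecast of 1.62 Å for Si9-H9 came out 0.04 Å too short, which counts as a hit.

H9 also has a new partner to look at. Si2-H9 at the transition state, 1.75 Å, is longer than Si9-H9, 1.66 Å.

Does charge move between the partners? Before you read any such number, note that charges are IAO charges and bond orders are Wiberg bond orders in the IAO basis, at B3LYP-D3(BJ)/def2-SVP. Partner B has given up 0.09 e of charge at the transition state, and partner A has taken up 0.09 e of charge at the transition state.

So how far has each bond come? At the saddle point you read Si2-Si9 with a bond order of 0.57 at the transition state, Si2-H9 with a bond order of 0.49 and Si9-H9 with a bond order of 0.47. Put as progress, Si2-Si9 stands at 52% of its change in bond order. Likewise, Si2-H9 stands at 41% of its change in bond order, and Si9-H9 stands at 39% of its change in bond order. The three forming and breaking bonds have made 44% of their change in bond order on average. Alongside this comes a synchronicity of 0.91 at the transition state. The blind forecast that the transition state would be early does not hold: the saddle point is central.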